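What happens to the hydrogens of this molecule when it meets carbon dioxide?

Let us take it slowly, and start at the reactant end of the path, with the structures alone. The reaction as drawn is `C[N@@H+:7](c1cccc(Cl)c1)[BH3-:1].O=[C:2]=[O:6]>>C[N:7](c1cccc(Cl)c1)[BH2:1].O=[CH:2][OH:6]`. As drawn, from left to right, this step is a transfer of two hydrogens from an amine borane to carbon dioxide.

Read the left side atom by atom. N7 carries a methyl group, a chlorine-bearing benzene ring, H7 and B1, and it has a formal positive charge. B1 carries H1 and two other hydrogens, and it has a formal negative charge. In carbon dioxide, C2 stands between two oxygens, and one of them is O6.

Now read the right side. The former H7 sits on O6 and the former H1 sits on C2, and N7 and B1 have lost their formal charges. That gives the list of drawn changes: H7-N7 breaks, B1-H1 breaks, H7-O6 forms and H1-C2 forms. Two bonded atoms, N7 and B1, each give up one hydrogen, and two bonded atoms, O6 and C2, each take one. C2-O6 drops to a single bond.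

Two conventions, and then we walk the path. The setting, unless another is named: electronic energy, B3LYP-D3(BJ)/def2-SVP, the gas phase, with a barrier measured from the complex of the two partners. By bond order is meant the Wiberg bond order in the IAO basis.

Where does the transition state lie? The transition state comes at 47% of the stretch of the path in which the bonds change. The four bonds around H7 and H1 are the ones to look at there. 47% of the way along the stretch of the path in which the bonds change, the electronic energy at B3LYP-D3(BJ)/def2-SVP in the gas phase lies 23.2 kcal/mol above the complex of the two partners; H7-O6 measures 1.24 Å (bond order 0.41), H1-C2 measures 1.24 Å (0.59), H7-N7 measures 1.24 Å (0.46), B1-H1 measures 1.53 Å (0.33).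

How high is the barrier? The calculation gives a barrier of 23.2 kcal/mol above the complex of the two partners, in electronic energy at B3LYP-D3(BJ)/def2-SVP in the gas phase. Beside it stands a barrier of 29.0 kcal/mol above the complex of the two partners, in electronic energy at ωB97M-V/def2-TZVP//B3LYP-D3(BJ)/def2-SVP in the gas phase.

How far have the four bonds changed at the transition state, on the scale of bond order? The four forming and breaking bonds have made 57% of their change in bond order at the transition state, on average: by that measure (under 40% early, over 60% late) it is central; where it lies on the way, in per cent of the stretch, is another measure.

Do H7-O6 and H7-N7 change together or one after the other? Along the path H7-O6 and H7-N7 change together.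

Where is each of the two half changed? H7-O6 is half changed at 48% of the stretch of the path in which the bonds change, and H7-N7 is half changed at 48% of that stretch.

And where along the stretch are B1-H1 and H1-C2 half changed? B1-H1 is half changed at 41% of that stretch, and H1-C2 is half changed at 41% of that stretch.

How do the bonds at H1 compare with H7-N7 at the transition state? At the transition state, B1-H1 is further along than H7-N7, and at the transition state, H7-N7 is less advanced than H1-C2.

The path runs in one stage.

Now follow H7 on to O6 and H1 on to C2. 100% of the way along the stretch of the path in which the bonds change, the electronic energy at B3LYP-D3(BJ)/def2-SVP in the gas phase lies 8.8 kcal/mol above the complex of the two partners; H7-O6 measures 0.98 Å (bond order 0.78), H1-C2 measures 1.12 Å (0.86), H7-N7 measures 1.89 Å (0.07), B1-H1 measures 2.06 Å (0.05).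

At 100% of that stretch the path is not yet at its end: the energy there lies 6.7 kcal/mol above the minimum at the product end of the path. The step comes with a 2.1 kcal/mol reaction energy between the minima at the two ends of the path, in electronic energy at B3LYP-D3(BJ)/def2-SVP in the gas phase.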